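Take only what the drawings show. The bromo member is `C/[N+:4]([CH2-:5])=[CH:9]\[C:2](C)=O.Br[C:8]#[CH:1]>>C[N:4]1[CH2:5][CH:1]=[C:8](Br)[C@@H:9]1[C:2](C)=O`, and the trifluoromethyl member is `CC(=O)/[CH:9]=[N+:4](\C)[CH2-:5].FC(F)(F)[C:8]#[CH:1]>>CC(=O)[C@@H:9]1[N:4](C)[CH2:5][CH:1]=[C:8]1C(F)(F)F`. The partner `[CH2-:5]/[N+:4](C)=[CH:9]/[C:2](C)=O` is identical in the two: C9 carries the acetyl group through C2, N4 carries a methyl group, and C5 is a methylene end. The other partner is an alkyne, drawn with a triple bond C8-C1. Two bonds form, C9-C8 and C5-C1, N4-C9 goes from double to single, and C8-C1 is drawn double in the product. The product holds a five-membered ring. The group that varies, bromine in one member and trifluoromethyl in the other, stands on C8, an atom that gains a bond. C1, next to it, carries hydrogen in both members. Each end of the triple bond meets a partner from the other molecule: C8 meets C9, and C1 meets C5.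

None of this tells what the one change does. What does the swap do to the barrier? How do the two new bonds stand at each transition state? Which atoms carry a different charge there?

An energy means nothing until its terms are fixed: unless something else is named, an energy here is an electronic energy at ωB97M-V/def2-TZVP on geometries from B3LYP-D3(BJ)/def2-SVP in the gas phase, and a barrier is counted from the separated molecules. In the calculation, from the trifluoromethyl member to the bromo member the barrier in electronic energy above the separated molecules at ωB97M-V/def2-TZVP//B3LYP-D3(BJ)/def2-SVP in the gas phase goes up by 4.8 kcal/mol, from -0.8 kcal/mol to 4.0 kcal/mol.

That number is silent on the structures. The group stands on C8. The bonds to inspect are C9-C8, then C5-C1. How long is each in the optimised structures? C9-C8 at the transition state of the bromo member, 2.59 Å, is longer than C5-C1, 2.40 Å. Set beside it, C9-C8 at the transition state of the trifluoromethyl member, 2.58 Å, is longer than C5-C1, 2.41 Å.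

Charges need their terms fixed as well: by bond order is meant the Wiberg bond order in the IAO basis, by charge the IAO charge, at B3LYP-D3(BJ)/def2-SVP. Set side by side, the two members are about the same in the C9-C8 distance, the C5-C1 distance, the charge on C9 and the charge on C5, all at the transition state. And the position on the path? The transition state is early in both members.

Where does each step end? The calculation finds that the reaction energy in electronic energy between the separate, relaxed molecules of the two sides at ωB97M-V/def2-TZVP//B3LYP-D3(BJ)/def2-SVP in the gas phase for the trifluoromethyl member, -81.9 kcal/mol, and that for the bromo member, -81.7 kcal/mol, are about the same. The energies from the geometry optimisation itself offer a check on the barriers: the barrier in electronic energy above the separated molecules at B3LYP-D3(BJ)/def2-SVP in the gas phase for the bromo member, 0.8 kcal/mol, is higher than that for the trifluoromethyl member, -4.5 kcal/mol.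

What, then, differs at the transition state? The atom to inspect is C8, the one holding the group. The charge on C8 at the transition state of the trifluoromethyl member, -0.13 e, is more positive than that at the transition state of the bromo member, -0.20 e. Its neighbour C1 comes next: the charge on C1 at the transition state of the bromo member, -0.25 e, is more negative than that at the transition state of the trifluoromethyl member, -0.19 e.

Does the charge on C1 go along with the barrier here?

In this pair the lower barrier in electronic energy above the separated molecules at ωB97M-V/def2-TZVP//B3LYP-D3(BJ)/def2-SVP in the gas phase goes with the less negative charge on C1 at the transition state.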